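In `C[N-:9][N+:5]#[C:6]c1ccccc1.CO[C:3]#[CH:8]>>CO[c:3]1[c:6](-c2ccccc2)[n:5][n:9](C)[cH:8]1` the bonds to be made are C6-C3 and N9-C8, and no bond has to be broken. The step drawn here, read from left to right, is a 1,3-dipolar cycloaddition of a nitrile imine to an alkyne.

What does the nitrile imine bring to these bonds? In `C[N-:9][N+:5]#[C:6]c1ccccc1` the reacting atoms are N9, N5 and C6 in a row. N9 carries a methyl group and the formal negative charge, N5 carries the formal positive charge, and C6 carries the phenyl group. C6-N5 is drawn as a triple bond.

What does the alkyne bring? In `CO[C:3]#[CH:8]` the triple bond C3-C8 joins two different carbons: C3 carries a methoxy group through its oxygen, and C8 carries one hydrogen.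

Which end meets which? The phenyl-bearing C6 bonds to the methoxy-bearing C3, and the methyl-bearing N9 bonds to C8, the carbon with the hydrogen.

What is new in the product? `CO[c:3]1[cH:8][n:9](C)[n:5][c:6]1-c1ccccc1` has a ring of five atoms, closed by the two new bonds. C6-N5 and C3-C8 are each drawn double in that ring, and the formal charges are gone.

Barriers from the complex of the two partners, in electronic energy, in the gas phase, on geometries optimised at B3LYP-D3(BJ)/def2-SVP. From B3LYP-D3(BJ)/def2-SVP to B3LYP-D3(BJ)/def2-TZVP this step's barrier goes from 10.9 kcal/mol to 11.9 kcal/mol: by +1.0 kcal/mol. Its class, 121 steps computed alike, has a median of +0.8 kcal/mol for that change, with eight of ten from 0.0 kcal/mol to +1.2 kcal/mol: this step lies inside that span. What carries over to a next step computed alike is the barrier at B3LYP-D3(BJ)/def2-SVP plus the class's median, with an allowance of 0.8 kcal/mol, as an estimate of the barrier at B3LYP-D3(BJ)/def2-TZVP: eight of ten or more of the steps counted came within the allowance. Left as it stands, this step's 10.9 kcal/mol at B3LYP-D3(BJ)/def2-SVP lies 1.0 kcal/mol from its barrier at B3LYP-D3(BJ)/def2-TZVP; after the median is added the sum, 11.7 kcal/mol, stands 0.2 kcal/mol away, within the allowance. This step belongs to the 121 steps counted.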